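Question: for the rearrangement of `[CH2:2]=[C:4](CC)[CH2:8][O:5][C:6](=[CH2:9])OC` to `C=C(CC)CCC(=O)OC`, describe the step from its structures and state what barrier each level of theory assigns on the same set of optimised geometries.

The bonds change within a ring of six reacting atoms at the saddle point: C2, C4, C8, O5, C6 and C9, arranged as a boat. With labels the step is written `CC[C:4](=[CH2:2])[CH2:8][O:5][C:6](OC)=[CH2:9]>>CC[C:4]([CH2:2][CH2:9][C:6](OC)=[O:5])=[CH2:8]`. In the reactant these six atoms form an open chain. C2 is a terminal methylene carbon doubly bonded to C4, which also bears the ethyl group. C4 is joined to the methylene carbon C8, and C8 to the oxygen O5. O5 is attached to C6, which carries the methoxy group and is doubly bonded to the terminal methylene carbon C9. The two chain ends are C2 and C9. The one new bond is C9-C2, which forms. The one bond given up is O5-C8, which breaks. The four remaining links change their order. C6-O5 rises to a double bond and becomes the carbonyl of the methyl ester. C8-C4 rises to a double bond, so the product again has a terminal methylene group, now at C8. C9-C6 drops to a single bond, and C4-C2 drops to a single bond.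

The saddle point and the minima on both sides were optimised at B3LYP-D3(BJ)/def2-SVP; every other level named below is a single point on those geometries. How high is the barrier at the geometry's own level, and what does each other level make of it?

As the convention, energies are given in electronic energy at B3LYP-D3(BJ)/def2-SVP in the gas phase, unless something else is named, and a barrier is counted from the reactant at its lowest located minimum. For this step the optimisation yields a 23.6 kcal/mol barrier in electronic energy above the reactant at its lowest located minimum at B3LYP-D3(BJ)/def2-SVP in the gas phase. The product side is reached with a reaction energy in electronic energy between the separate, relaxed molecules of the two sides at B3LYP-D3(BJ)/def2-SVP in the gas phase that comes to -35.5 kcal/mol.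

What does the dispersion term contribute? Leaving it out gives a 25.0 kcal/mol barrier in electronic energy above the reactant at its lowest located minimum at B3LYP/def2-SVP//B3LYP-D3(BJ)/def2-SVP in the gas phase. Accordingly, at B3LYP-D3(BJ)/def2-SVP, in electronic energy, the D3(BJ) dispersion term lowers the barrier, counted from the reactant at its lowest located minimum, by 1.4 kcal/mol.

What does the other basis set do with this functional kept? On the same geometries the result is a 21.6 kcal/mol barrier in electronic energy above the reactant at its lowest located minimum at B3LYP-D3(BJ)/def2-TZVP//B3LYP-D3(BJ)/def2-SVP in the gas phase. As a shift, going from B3LYP-D3(BJ)/def2-SVP to B3LYP-D3(BJ)/def2-TZVP//B3LYP-D3(BJ)/def2-SVP, in electronic energy in the gas phase, lowers the barrier, counted from the reactant at its lowest located minimum, by 2.0 kcal/mol.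

Next in line, the calculation finds a 30.2 kcal/mol barrier in electronic energy above the reactant at its lowest located minimum at M06-2X/def2-TZVP//B3LYP-D3(BJ)/def2-SVP in the gas phase. Against the geometry's own level, going from B3LYP-D3(BJ)/def2-SVP to M06-2X/def2-TZVP//B3LYP-D3(BJ)/def2-SVP, in electronic energy in the gas phase, raises the barrier, counted from the reactant at its lowest located minimum, by 6.5 kcal/mol.

One level remains, and it assigns a 27.6 kcal/mol barrier in electronic energy above the reactant at its lowest located minimum at ωB97X-D/6-311+G(d,p)//B3LYP-D3(BJ)/def2-SVP in the gas phase. Here going from B3LYP-D3(BJ)/def2-SVP to ωB97X-D/6-311+G(d,p)//B3LYP-D3(BJ)/def2-SVP, in electronic energy in the gas phase, raises the barrier, counted from the reactant at its lowest located minimum, by 4.0 kcal/mol.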